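Note to self, start with the drawing and with what sits on the reacting atoms: `[CH:9]#[N+:3][NH-:7].CCOC(=O)[C:8]#[CH:5]>>CCOC(=O)[c:8]1[cH:9][n:3][nH:7][cH:5]1`. As drawn, from left to right, this step is a 1,3-dipolar cycloaddition of a nitrile imine to an alkyne.

The nitrile imine `[CH:9]#[N+:3][NH-:7]` is a chain of three heavy atoms, C9, N3 and N7, and the only other atoms on it are two hydrogens. C9 at one end bears one hydrogen, and N7 at the other end bears the second. N3, in the middle, bears none. N3 carries the formal plus charge and N7 the formal minus charge.

The alkyne `[CH:5]#[C:8]C(=O)OCC` is ethyl propiolate, and its two alkyne carbons differ as drawn. C5 is the terminal carbon and bears one hydrogen. C8 bears the ethyl ester group, attached through the carbonyl carbon. Of the four atoms that gain a new bond, C8 is the one with a substituent other than hydrogen.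

Two bonds form in this step, one at each end of the chain. C9-C8 forms between the carbon end of the nitrile imine and the ester-bearing alkyne carbon. N7-C5 forms between the nitrogen end and the terminal alkyne carbon. At the saddle point the reacting atoms C9, N3, N7, C5 and C8 form a ring of five atoms. C9-N3 is drawn as a triple bond in the nitrile imine and C8-C5 as a triple bond in the alkyne. The ester's carbonyl and ethyl group take part in none of the bond changes.

What is new in `CCOC(=O)[c:8]1[cH:9][n:3][nH:7][cH:5]1` is a neutral five-membered pyrazole ring with no formal charges. In it, C8 bears the ester group, C9, C5 and N7 each bear one hydrogen, and N3 bears none.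

Geometries from B3LYP-D3(BJ)/def2-SVP; on them electronic energies in the gas phase, barriers from the separated molecules. From B3LYP-D3(BJ)/def2-SVP to ωB97M-V/def2-TZVP this step's barrier goes from 2.7 kcal/mol to 5.1 kcal/mol: by +2.4 kcal/mol. Over 103 steps of the class, computed alike, that change has a median of +3.5 kcal/mol; its middle eight tenths run from +2.6 kcal/mol to +4.8 kcal/mol: this step lies under the lower end of that span. Add the class's median to a barrier at B3LYP-D3(BJ)/def2-SVP: in eight of ten or more of these steps the sum lay within 1.3 kcal/mol of the barrier at ωB97M-V/def2-TZVP; on a next step of the class allow for as much. This step's own sum, 6.2 kcal/mol, misses its barrier at ωB97M-V/def2-TZVP by 1.1 kcal/mol: within the allowance; that allowance is the span's longer side: a step can lie beyond the nearer end of the span and within the allowance; with nothing added the two barriers lie 2.4 kcal/mol apart; this step is itself among the 103 steps counted.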